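Bonds to make and break in `Fc1c(F)c(F)c([S@:4]([S:9][CH3:8])=[O:2])c(F)c1F>>[CH2:8]=[S:9].Fc1c(F)c(F)c([S:4][OH:2])c(F)c1F`: H8-O2 forms, H8-C8 breaks, S9-S4 breaks.

The step drawn here, read from left to right, is a syn elimination of a thiosulfinate over five centres, giving a thiocarbonyl compound and a sulfenic acid.

Left side, one molecule: `[CH3:8][S:9][S@:4](=[O:2])c1c(F)c(F)c(F)c(F)c1F`. S4 is the centre to keep an eye on. As drawn it carries three groups: the pentafluorophenyl ring through a ring carbon, O2 through a double bond and S9 through a single bond. The drawing also gives S4 a defined configuration. S9 links S4 to C8, and C8 is a methyl carbon with H8 as one of its three hydrogens. O2 is terminal, bonded to S4 alone. The aryl ring has fluorine on all five of its remaining carbons, and two of those fluorines stand on the carbons flanking the one attached to S4.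

Right side, two separate molecules. One is `[CH2:8]=[S:9]`, a thiocarbonyl compound with hydrogen as its only substituent: C8 keeps two hydrogens and has S9 as its sole other partner. C8-S9 rises to a double bond. The other is `[OH:2][S:4]c1c(F)c(F)c(F)c(F)c1F`, the sulfenic acid. Its S4 has two neighbours, the aryl ring and O2, and the drawing marks no configuration there. S4-O2 drops to a single bond, and O2 ends up as a hydroxyl oxygen carrying the former H8. At the transition state, H8, C8, S9, S4 and O2 form a ring of five atoms.

The geometries come from B3LYP-D3(BJ)/def2-SVP and stay the same at both levels; the energies are electronic, in the gas phase; each reaction energy is taken between the separate, relaxed molecules of the two sides.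

From M06-2X/def2-TZVP to ωB97M-V/def2-TZVP this step's reaction energy goes from 17.5 kcal/mol to 19.2 kcal/mol: a shift of +1.7 kcal/mol.

For this class (83 counted steps), the median shift is +1.5 kcal/mol, with eight of ten between +0.9 kcal/mol and +2.0 kcal/mol; among those counted, this step lies inside that span.

For a further step of this class, its reaction energy at M06-2X/def2-TZVP plus 1.5 kcal/mol stands for the one at ωB97M-V/def2-TZVP; the margin is 0.6 kcal/mol (how far the span above reaches from its median); such a margin covers the move from one level to the other and says nothing of the error left at the second.

On this step: 17.5 kcal/mol plus 1.5 kcal/mol gives 19.0 kcal/mol, against 19.2 kcal/mol at ωB97M-V/def2-TZVP, a gap of 0.2 kcal/mol, inside the margin.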